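In the reactant `C1CC[C:9]([C:2](C2CC2)=[O:4])=[C:1]([CH3:7])C1`, a six-membered carbocycle carries the double bond C1-C9, and each end of that bond bears one substituent. C1 holds the methyl group C7; C9 holds the carbonyl carbon C2, whose oxygen is O4 and whose other substituent is a cyclopropyl ring. The four remaining ring atoms are methylene groups. The product as drawn is `C1CC/[C:9](=[C:2](\C2CC2)[OH:4])[C:1](=[CH2:7])C1`. As drawn, from left to right, this step is a [1,5] sigmatropic shift of hydrogen from a methyl group, cis to the carbonyl group, to the oxygen of an enone or enal, giving a dienol.

The atoms involved form the chain C7, C1, C9, C2, O4, with H7 on C7 at one end and the carbonyl oxygen at the other. The H7-C7 bond breaks and the H7-O4 bond forms. C7-C1 rises to a double bond, which gives the ring an exocyclic methylene group at C1. C1-C9 drops to a single bond. C9-C2 rises to a double bond, now exocyclic to the ring at C9. C2-O4 drops to a single bond, and C2 bears a hydroxyl group beside its cyclopropyl ring.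

Both barriers are electronic energies in the gas phase, counted from the reactant at its lowest located minimum, on geometries from B3LYP-D3(BJ)/def2-SVP. The barrier of this step: 29.5 kcal/mol at B3LYP-D3(BJ)/def2-SVP; 31.0 kcal/mol at B3LYP-D3(BJ)/def2-TZVP; the move, +1.5 kcal/mol. Over 225 steps of the class, computed alike, that change has a median of +1.1 kcal/mol; its middle eight tenths run from +0.7 kcal/mol to +1.7 kcal/mol: this step lies inside that span. The barrier at B3LYP-D3(BJ)/def2-TZVP of a next step computed alike is estimated by its barrier at B3LYP-D3(BJ)/def2-SVP with the class's median added, give or take 0.6 kcal/mol: eight of ten or more of the steps counted came within the allowance. Taken as it is, this step's barrier at B3LYP-D3(BJ)/def2-SVP misses the one at B3LYP-D3(BJ)/def2-TZVP by 1.5 kcal/mol; the sum with the median is 30.6 kcal/mol, 0.4 kcal/mol the distance left: within the allowance. This step is one of the 225 steps counted.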